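`C/[C:5]([N:1]=[N+:8]=[N-:3])=[N:6]\c1ccc(-c2ccncc2)cc1`

The carbon C5 carries a methyl group and is bonded to two nitrogens: N1, the near end of the azide chain N1, N8, N3, and N6, which it holds by a double bond. N6 bears a benzene ring, and that ring carries a pyridine ring at its opposite position. The terminal azide nitrogen N3 bears the formal negative charge, the central N8 the formal positive charge. The step as drawn is `C/[C:5]([N:1]=[N+:8]=[N-:3])=[N:6]\c1ccc(-c2ccncc2)cc1>>C[c:5]1[n:1][n:8][n:3][n:6]1-c1ccc(-c2ccncc2)cc1`. The step drawn here, read from left to right, is an azide-tetrazole ring closure. The product holds a five-membered ring of one carbon and four nitrogens. N6-N3 is the new bond, C5-N1 rises to a double bond, and N6-C5 and N1-N8 each drop to a single bond.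

From these structures one would expect the lone pair on N6 to reach N3 with the imine left as drawn. The forecaster reasoned that bending the azide unit away from linear would be the main cost of the climb. It argued that the charge on N3 and the lone pair on N6 would keep that cost moderate. The aryl group on N6 was expected to draw the lone pair away and add slightly to the barrier. The methyl group on C5 should help the ring close, and the pyridine ring should matter little. The forecaster concluded that the new ring and its new sigma bond would carry the step strongly downhill.

How high is the climb in the calculation? The level is ωB97M-V/def2-TZVP//B3LYP-D3(BJ)/def2-SVP in the gas phase and the energies are given in electronic energy, unless something else is named; a barrier is counted from the minimum at the reactant end of the path. The ring closure has a barrier in electronic energy above the minimum at the reactant end of the path at ωB97M-V/def2-TZVP//B3LYP-D3(BJ)/def2-SVP in the gas phase that comes to 15.0 kcal/mol. On its height, the blind forecast of 20.0 kcal/mol for the barrier in electronic energy above the minimum at the reactant end of the path at ωB97M-V/def2-TZVP//B3LYP-D3(BJ)/def2-SVP in the gas phase came out 5.0 kcal/mol too high.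

The same saddle point carries several correct numbers, and the first change is the kind of energy. Zero-point energy enters with a barrier in electronic energy with zero-point energy above the minimum at the reactant end of the path at ωB97M-V/def2-TZVP//B3LYP-D3(BJ)/def2-SVP in the gas phase that comes to 14.5 kcal/mol. Enthalpy brings a barrier in enthalpy above the minimum at the reactant end of the path at ωB97M-V/def2-TZVP//B3LYP-D3(BJ)/def2-SVP in the gas phase that comes to 14.0 kcal/mol. The quantity that enters the rate of the step comes next, the height of the saddle point with all thermal terms counted in. The harmonic treatment gives a barrier in free energy (harmonic, 1 atm) above the minimum at the reactant end of the path at ωB97M-V/def2-TZVP//B3LYP-D3(BJ)/def2-SVP in the gas phase that comes to 15.2 kcal/mol, and the change of standard state leaves a barrier in free energy (harmonic, 1 M) above the minimum at the reactant end of the path at ωB97M-V/def2-TZVP//B3LYP-D3(BJ)/def2-SVP in the gas phase that comes to 15.2 kcal/mol. The low modes after Grimme give a barrier in free energy (low modes after Grimme, 1 atm) above the minimum at the reactant end of the path at ωB97M-V/def2-TZVP//B3LYP-D3(BJ)/def2-SVP in the gas phase that comes to 15.1 kcal/mol, and the other standard state gives a barrier in free energy (low modes after Grimme, 1 M) above the minimum at the reactant end of the path at ωB97M-V/def2-TZVP//B3LYP-D3(BJ)/def2-SVP in the gas phase that comes to 15.1 kcal/mol.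

Next the method changes while the geometries stay. With the saddle point and the minima on both sides kept as optimised at B3LYP-D3(BJ)/def2-SVP, the barrier in electronic energy above the minimum at the reactant end of the path in the gas phase comes to 14.4 kcal/mol at B3LYP-D3(BJ)/def2-SVP, 12.3 kcal/mol at B3LYP-D3(BJ)/6-31G(d), 18.0 kcal/mol at M06-2X/def2-TZVP and 15.0 kcal/mol at ωB97M-V/def2-TZVP. Two of these figures can be read against the level of the geometries. Set against B3LYP-D3(BJ)/def2-SVP, B3LYP-D3(BJ)/6-31G(d)//B3LYP-D3(BJ)/def2-SVP lowers the barrier, counted from the minimum at the reactant end of the path, by 2.0 kcal/mol, both in electronic energy in the gas phase. Set against B3LYP-D3(BJ)/def2-SVP, M06-2X/def2-TZVP//B3LYP-D3(BJ)/def2-SVP raises the barrier, counted from the minimum at the reactant end of the path, by 3.6 kcal/mol, both in electronic energy in the gas phase.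

Continuum solvent comes last, with two models in each of two media. Going from the gas phase to a conductor-like polarizable continuum model of acetonitrile at B3LYP-D3(BJ)/def2-SVP, in electronic energy, moves the barrier, counted from the minimum at the reactant end of the path, by 0.6 kcal/mol, which counts as about the same. Going from the gas phase to the SMD (solvation model based on density) continuum model of acetonitrile at B3LYP-D3(BJ)/def2-SVP, in electronic energy, lowers the barrier, counted from the minimum at the reactant end of the path, by 1.3 kcal/mol. The second medium comes next, with the same two kinds of model. Going from the gas phase to a conductor-like polarizable continuum model of toluene at B3LYP-D3(BJ)/def2-SVP, in electronic energy, moves the barrier, counted from the minimum at the reactant end of the path, by 0.3 kcal/mol, which counts as about the same. Going from the gas phase to the SMD (solvation model based on density) continuum model of toluene at B3LYP-D3(BJ)/def2-SVP, in electronic energy, moves the barrier, counted from the minimum at the reactant end of the path, by 1.0 kcal/mol, which counts as about the same.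

Where the step leads remains. The ring closure has a reaction energy in electronic energy between the minima at the two ends of the path at B3LYP-D3(BJ)/def2-SVP in the gas phase that comes to -11.1 kcal/mol. It also has a reaction energy in electronic energy between the minima at the two ends of the path at ωB97M-V/def2-TZVP//B3LYP-D3(BJ)/def2-SVP in the gas phase that comes to -17.3 kcal/mol. The blind forecast of -21.0 kcal/mol for the reaction energy in electronic energy between the minima at the two ends of the path at ωB97M-V/def2-TZVP//B3LYP-D3(BJ)/def2-SVP in the gas phase came out 3.7 kcal/mol too low.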